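What stands on and next to the reacting atoms? The reactant `C=[CH:2][O:3][NH:5][CH2:8][OH:1]` carries a vinyl group on the oxygen O3. O3 is bonded to the nitrogen N5, which bears one hydrogen. N5 is bonded to the carbon C8, a methylene carbon that holds the hydroxyl oxygen O1. C2 is the vinyl carbon attached to O3.

Which bonds does each channel change? In channel 2, `C=[CH:2][O:3][NH:5][CH2:8][OH:1]>>[O-:3][NH+:5]=[CH2:8].C=[CH:2][OH:1]`, C2-O1 forms, while C8-O1 breaks and C2-O3 breaks. The hydroxyl group is bonded to C8 in the reactant and to C2 in the product. In channel 1, `C=[CH:2][O:3][NH:5][CH2:8]O>>[H]/[O+]=[CH:8]\[NH:5][O-:3].C=[CH2:2]`, C2-H8 forms, while C2-O3 breaks and C8-H8 breaks. Here a hydrogen of C8 is bonded to C2 in the product, and the hydroxyl group remains on C8. In both channels the reacting atoms form a ring of five atoms at the transition state.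

What would one expect from the structures alone? The forecaster reasoned that moving a heavy atom would normally cost something extra. It thought that channel 2 would make up for this, since the nitrogen lone pair should push O1 off C8 while a carbon-nitrogen double bond is made. The forecaster judged that the dipolar product of channel 2 should be well stabilised. For channel 1 the forecaster argued that the charge-separated product would be poorly stabilised in the gas phase, and that this should burden its transition state. It reasoned, mistakenly, that nothing comparable would assist the cleavage of the bond from C8 to hydrogen; lone pairs on N5 and on the hydroxyl oxygen can assist that cleavage too. The forecaster expected that channel 2 would have the barrier clearly beneath that of channel 1.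

What does the saddle point of channel 2 look like? The calculation gives 1.56 Å for C2-O1 and 1.67 Å for C8-O1 and 1.82 Å for C2-O3 at the transition state of channel 2. A word on the measure of change: the bond orders are of Wiberg's kind, in the IAO basis, at B3LYP-D3(BJ)/def2-SVP on the data set's geometries. On how far each bond has come: C2-O1 has made 69% of its change in bond order at the transition state of channel 2, C8-O1 has made 36% of its change in bond order, and C2-O3 has made 54% of its change in bond order.

And the saddle point of channel 1? The calculation gives 1.26 Å for C2-H8 and 1.76 Å for C2-O3 and 1.53 Å for C8-H8 at the transition state of channel 1. On the shares of change: C2-H8 has made 63% of its change in bond order, C2-O3 has made 48% of its change in bond order, and C8-H8 has made 64% of its change in bond order. On the two bonds at C2: at the transition state of channel 1, C2-O3 is less advanced than C2-H8. On where both saddle points lie: the transition state is central in both channels.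

How high are the barriers? A convention for the energies: unless something else is named, an energy here is an electronic energy at B3LYP-D3/TZVP in the gas phase, and a barrier is counted from the reactant as the data set optimised it on its own. The energies are the RGD1 data set's own, at B3LYP-D3/TZVP; the set assigned each saddle point to its reaction with a trained classifier and reports no path followed from any of them at a DFT level; bond orders and charges are ours, at B3LYP-D3(BJ)/def2-SVP on the data set's geometries. On which barrier stands where: the blind forecast that channel 2 would have the lower barrier does not hold: the barrier in electronic energy at B3LYP-D3/TZVP in the gas phase (above the reactant as the data set optimised it on its own) on channel 1, 65.5 kcal/mol, is lower than that on channel 2, 75.1 kcal/mol. The calculation finds that the barrier in electronic energy at B3LYP-D3/TZVP in the gas phase (above the reactant as the data set optimised it on its own) of channel 2 lies 9.6 kcal/mol above that of channel 1. In the calculation channel 1 is favoured over channel 2, of the channels that the data set holds from this reactant.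

How do the product sides compare? The calculation finds that the reaction energy in electronic energy at B3LYP-D3/TZVP in the gas phase (between the molecules of the two sides, each as the data set optimised it on its own) on channel 2, 18.7 kcal/mol, is lower than that on channel 1, 22.5 kcal/mol.

What became of the gap? On its size: the blind forecast of 10.0 kcal/mol for the gap by which channel 2 would lie below the other, both barriers taken in electronic energy at B3LYP-D3/TZVP in the gas phase (above the reactant as the data set optimised it on its own), came out 19.6 kcal/mol too large.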